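Student: How close can one come to the transition state of this rearrangement with nothing but the drawn structures in hand?

Let us take one case and go through it item by item. The forecaster could see the reactant `CC(=O)/[CH:4]=[CH:8]/[O:1][CH2:9]/[CH:6]=[CH:7]\C`, the product `CC(=O)[C@H:4]([C@H:7](C)[CH:6]=[CH2:9])[CH:8]=[O:1]` and the list of bonds that change. It was also told that the six reacting atoms form a chair at the transition state. It saw no energy, no length, no bond order and no charge. You can read the same things off the drawings yourself. O1 links C8 of the vinyl part to C9 of the allyl part. C4 carries the acetyl group, and C7 carries a methyl group. C4-C7 forms, and O1-C9 breaks. C8-O1 rises to a double bond and becomes the aldehyde, while C9-C6 rises to a double bond and becomes the terminal alkene. C4-C8 drops to a single bond, and so does C6-C7.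

Now the reasoning. The forecaster thought that the acetyl group on C4 would draw electron density away from that carbon and polarise the ring of reacting atoms. It reasoned that this should stabilise the transition state and bring the barrier down somewhat. The methyl group on C7 was expected to take a pseudoaxial place in the chair, which should push the barrier back up a little. The forecaster weighed these two effects and guessed a barrier typical of this kind of rearrangement. On the geometry, the forecaster argued that the oxygen would leave the carbon-oxygen bond already stretched while the new carbon-carbon bond would still be long. It pictured both bonds as roughly midway through their change, so it expected a central transition state.

We can now go through what the calculation gives, beginning with geometry. The bond that forms comes out with C4-C7 measuring 2.47 Å at the transition state, against C4-C7 measuring 1.58 Å at the product end of the path. On that distance, the blind forecast of 2.28 Å for C4-C7 at the transition state is 0.19 Å shorter than the calculated value. The bond that breaks starts with O1-C9 measuring 1.44 Å at the reactant end of the path, and the optimised saddle point has O1-C9 measuring 2.02 Å at the transition state. The forecast of 1.95 Å for O1-C9 is 0.07 Å shorter than the calculated value and counts as a hit.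

Lengths alone do not tell how far each bond has come, and for that we need bond orders. A word on definitions: the charges are IAO charges and the bond orders are of Wiberg's kind, in the IAO basis, at B3LYP-D3(BJ)/def2-SVP. In these terms C4-C7 stands at 26% of its change in bond order at the transition state, whereas O1-C9 stands at 62% of its change in bond order. The forecaster pictured both bonds as roughly midway, but C4-C7 has come less far than that and O1-C9 somewhat further. Across the pair, the two forming and breaking bonds have made 44% of their change in bond order on average. As to where the saddle point lies along the path, the blind forecast that the transition state would be central holds: the saddle point is central.

That leaves the height of the climb. For the energies, the level is ωB97M-V/def2-TZVP//B3LYP-D3(BJ)/def2-SVP in the gas phase and the energies are given in electronic energy, unless something else is named; a barrier is counted from the minimum at the reactant end of the path. The computed path shows a 32.0 kcal/mol barrier in electronic energy above the minimum at the reactant end of the path at ωB97M-V/def2-TZVP//B3LYP-D3(BJ)/def2-SVP in the gas phase. Set against this number, the blind forecast of 25.0 kcal/mol for the barrier in electronic energy above the minimum at the reactant end of the path at ωB97M-V/def2-TZVP//B3LYP-D3(BJ)/def2-SVP in the gas phase lies 7.0 kcal/mol under the calculated value.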